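I start at the reactant end of the path, with an open chain. Here is the step as drawn: `C/[CH:9]=[CH:1]/[CH-:7][N+:6]#[C:8]c1ccc([N+](=O)[O-])cc1>>C[C@@H:9]1[CH:1]=[CH:7][N:6]=[C:8]1c1ccc([N+](=O)[O-])cc1`. As drawn, from left to right, this step is a 1,5-electrocyclisation of a C-vinyl nitrile ylide.

I read the left side atom by atom. A methyl group sits on C9. C9 is double-bonded to C1. C1 is singly bonded to C7, and C7 carries the formal negative charge. C7 is joined to N6, which carries the formal positive charge. N6 is triple-bonded to C8. C8 bears a benzene ring with a nitro group para to it. That makes a chain of five atoms, from C9 to C8, and its two ends are unbonded.

Now the right side. The product holds one five-membered ring beside the benzene ring. Its members are C9, C1, C7, N6 and C8. I do the bookkeeping and commit to it. One bond forms and none breaks. C8-C9 forms. C1-C9 drops to a single bond. C7-C1 rises to a double bond. C8-N6 is triple on the left and double on the right. C9 carries a hydrogen, the methyl group and two ring bonds, so it is a stereocentre as drawn. C8 keeps its aryl ring.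

The drawing ends there. What it leaves open is the energy of the step and the place of its saddle point. I fix my terms for the numbers. The bond orders are of Wiberg's kind, in the IAO basis. Unless something else is named, barriers are counted from the minimum at the reactant end of the path and given in electronic energy, in the gas phase, at B3LYP-D3(BJ)/def2-SVP.

The bond to watch on the climb is C8-C9. 26% into the stretch of the path in which the bonds change, the electronic energy at B3LYP-D3(BJ)/def2-SVP in the gas phase stands at 11.5 kcal/mol above the minimum at the reactant end of the path; C8-C9 is 2.54 Å long (bond order 0.23).

Where does the transition state lie? The transition state lies at 34% of the stretch of the path in which the bonds change.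

How high is it? The calculation finds a barrier that comes to 11.9 kcal/mol in electronic energy above the minimum at the reactant end of the path at B3LYP-D3(BJ)/def2-SVP in the gas phase. Right beside it stands a barrier that comes to 7.8 kcal/mol in electronic energy above the minimum at the reactant end of the path at ωB97M-V/def2-TZVP//B3LYP-D3(BJ)/def2-SVP in the gas phase.

How far has C8-C9 changed at that saddle point? At the transition state the forming bond stands at 26% of its change in bond order; under 40% counts as early and over 60% as late, so it is early; the per cent of the stretch measures something else, the place on the way.

The path runs in one stage.

I return to C8-C9 on the far side of the saddle point. 74% into the stretch of the path in which the bonds change, the electronic energy at B3LYP-D3(BJ)/def2-SVP in the gas phase stands at 2.2 kcal/mol below the minimum at the reactant end of the path; C8-C9 is 1.93 Å long (bond order 0.79).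

The point at 74% of that stretch is not the path's end: its energy stands 37.9 kcal/mol above the minimum at the product end of the path. The step has a reaction energy of -40.1 kcal/mol in electronic energy between the minima at the two ends of the path at B3LYP-D3(BJ)/def2-SVP in the gas phase. This step's reaction energy is better taken from ωB97M-V/def2-TZVP, which on the same geometries gives -50.9 kcal/mol.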